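Which bonds change in the step `COC(=O)[C:7](C#N)=[N+:9]=[N-:6].OC[C:3]#[CH:1]>>COC(=O)[C@:7]1(C#N)[N:9]=[N:6][CH:1]=[C:3]1CO`, and how high is its barrier?

Two bonds have to be made, C7-C3 and N6-C1, and the drawn structures show no bond that has to be broken outright. C7-N9 drops to a single bond. C3-C1 drops to a double bond, from the triple bond drawn in the alkyne. N9-N6 is drawn as a double bond on both sides of the arrow.

In the diazo compound `COC(=O)[C:7](C#N)=[N+:9]=[N-:6]` the carbon C7 bears the methyl ester group and the cyano group, and it is joined to the chain of N9 and N6, with a formal positive charge on N9 and a formal negative charge on N6. In the alkyne `[CH:1]#[C:3]CO` the carbon C1 bears the hydrogen, and C3 bears the hydroxymethyl group. Each end of the three-atom chain C7, N9, N6 meets one end of the alkyne: C7 bonds to C3, the carbon with the hydroxymethyl group, and N6 bonds to C1, the carbon with the hydrogen. So a ring closes.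

The product `COC(=O)[C@:7]1(C#N)[N:9]=[N:6][CH:1]=[C:3]1CO` has a five-membered ring of C7, N9, N6, C1 and C3, and its formal charges are gone. C7 now has four single bonds, to the ester carbon, the cyano carbon, N9 and C3, and these four neighbours differ, so C7 is a stereocentre. The hydroxymethyl group stays on C3, next to C7 in the ring, and the hydrogen stays on C1, next to N6. The ring holds two double bonds, one between N9 and N6 and one between C1 and C3.

Both new bonds are made in the same step, and at the transition state the reacting atoms form a ring of five atoms, with the ester carbonyl group s-cis to the C7-N9 bond. How high is the climb to that transition state?

Each number in a solvent rests on single points at the gas-phase geometries, in electronic energy at B3LYP-D3(BJ)/def2-SVP, and is set against the gas phase; the barrier is counted from the complex of the two partners; up to 0.5 kcal/mol counts as about the same. The calculation finds a barrier of 22.8 kcal/mol in the gas phase for the step. In acetonitrile the conductor-like model raises the barrier by 1.0 kcal/mol and SMD raises it by 0.8 kcal/mol. In toluene the conductor-like model raises the barrier by 0.6 kcal/mol and SMD raises it by 0.5 kcal/mol: the second counts as about the same as in the gas phase. Acetonitrile and toluene leave the barrier about where the other does, 0.4 kcal/mol apart, both in the conductor-like model. The charges are IAO charges. The labelled atoms are the diazo carbon C7, its two nitrogens N9 and N6, and the alkyne carbons C3 and C1; at them C7-C3 and N6-C1 form, C7-N9 drops to a single bond and C3-C1 drops to a double bond, while N9-N6 is drawn double on both sides. At the transition state the labelled atoms bear 0.23 e less charge, signs aside, than at the reactant end of the path. In every 100 steps computed alike whose labelled atoms bear over 0.10 e less charge, signs aside, at the transition state, acetonitrile in the conductor-like model lowers the barrier in 31, raises it in 32 and leaves it about the same in 37: this step belongs to the 32 with the higher barrier; in SMD acetonitrile raises this step's barrier.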